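Which bonds have to be made and broken in `FC(F)(F)O/[CH:4]=[CH:6]/[CH2:9][B:1](Cl)Cl>>FC(F)(F)O[C@@H:4]([CH:6]=[CH2:9])[B:1](Cl)Cl`? B1-C4 forms and B1-C9 breaks. As drawn, from left to right, this step is a 1,3-borotropic shift of an allylboron compound. What do you have on the left? You have a chain of three carbons, C4, C6 and C9, with a double bond between C4 and C6, drawn trans. C4 carries a trifluoromethoxy group through its oxygen, plus one hydrogen. C6 carries one hydrogen. C9 is a methylene carbon bonded to B1, and B1 bears two chlorines. And on the right? You find that boron has passed from C9 to C4. Look along the chain now: C6-C4 drops to a single bond, and C9-C6 rises to a double bond. C9 is now a terminal methylene group with no bond to boron. What has become of C4? It has four different partners, namely the oxygen, boron, one hydrogen and C6, and you see it drawn as a stereocentre with one defined configuration.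

Both levels are run on one set of geometries, from B3LYP-D3(BJ)/def2-SVP; the energies are electronic, in the gas phase; a reaction energy is the difference between the reactant and the product, each at its lowest located minimum. At B3LYP/def2-SVP this step's reaction energy is 5.4 kcal/mol; at B3LYP-D3(BJ)/def2-SVP it is 3.8 kcal/mol: a shift of -1.6 kcal/mol. Over 211 counted steps of this class, the same change of level shifts the reaction energy by -1.9 kcal/mol in the median, by -2.9 kcal/mol to -0.8 kcal/mol in eight of ten; among those counted, this step lies inside that span. On a further step of the class, take 1.9 kcal/mol off its reaction energy at B3LYP/def2-SVP to estimate the one at B3LYP-D3(BJ)/def2-SVP, give or take 1.1 kcal/mol (how far that span reaches from its median); the margin is on the shift between the two levels alone, not on how accurate either level is. Applied to this step, the rule turns 5.4 kcal/mol into 3.5 kcal/mol (less 1.9 kcal/mol); the value computed at B3LYP-D3(BJ)/def2-SVP is 3.8 kcal/mol, a gap of 0.3 kcal/mol, inside the margin.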